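Notes to self, reading the drawing before anything else: in `C[O:6][CH2:1][CH:8](C)[N:7](C)N>>C[O:6][CH:8](C)[CH2:1][N:7](C)N` the methoxy oxygen O6 sits on the methylene carbon C1, and the neighbouring carbon C8 carries a methyl group, one hydrogen and N7. What changes in this step is this: a carbon-nitrogen bond forms, a carbon-oxygen bond forms, a carbon-nitrogen bond breaks and a carbon-oxygen bond breaks; the class of this step holds steps that start from one molecule, taken from two public data sets and computed anew, that share one pattern of such changes with it. Membership goes by the changing bonds and by which of them share an atom, not by what else the molecule bears; the largest member has 10 non-hydrogen atoms.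

The reactant is a neutral open chain of eight non-hydrogen atoms, with no ring and no multiple bond anywhere in the drawing. It is a hydrazine: N7 carries C8, a methyl group and a terminal amino nitrogen, and that amino nitrogen bears two hydrogens. O6 is an ether oxygen, bonded to C1 and to a methyl group. C1 and C8 are directly bonded, which puts O6 and N7 on adjacent carbons. C1-O6 breaks and C8-N7 breaks; C1-N7 forms and C8-O6 forms. At the saddle point the reacting atoms C1, O6, C8 and N7 form a ring of four atoms. The new bonds in `C[O:6][CH:8](C)[CH2:1][N:7](C)N` give C8 the methoxy group, next to its methyl group and its hydrogen, and give C1 the substituted nitrogen N7, next to its two hydrogens.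

The geometries come from B3LYP-D3(BJ)/def2-SVP; the barriers, electronic energies in the gas phase, count from the minimum at the reactant end of the path. The barrier of this step: 81.4 kcal/mol at B3LYP-D3(BJ)/def2-SVP; 81.5 kcal/mol at ωB97M-V/def2-TZVP; the move, +0.1 kcal/mol. Of its class 107 steps are computed alike: for them that move has a median of +1.4 kcal/mol, and eight of ten lie between -1.9 kcal/mol and +6.9 kcal/mol: this step lies inside that span. A median move of +1.4 kcal/mol is less than the scatter around it: the allowance counts for more than the median; what carries over to a next step computed alike is the barrier at B3LYP-D3(BJ)/def2-SVP plus the class's median, with an allowance of 5.5 kcal/mol, as an estimate of the barrier at ωB97M-V/def2-TZVP: in the class itself that held for eight of ten or more of the steps. This step's own barriers, 81.4 kcal/mol at B3LYP-D3(BJ)/def2-SVP and 81.5 kcal/mol at ωB97M-V/def2-TZVP, differ by 0.1 kcal/mol; the sum with the median, 82.8 kcal/mol, is 1.3 kcal/mol off, within the allowance; here the barrier at B3LYP-D3(BJ)/def2-SVP taken as it is lies nearer than the sum. This step is itself among the 107 steps counted.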